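What happens when this nitrogen-bearing molecule meets ethane, and how large a barrier does that step have?

Start from the groups on the reacting atoms in `C/[N:5]=[NH+:3]\[C-:2](C)O.C[CH3:7]>>C[NH:5][NH:3][C:2](C)(O)[CH2:7]C`: C2 carries a methyl group and a hydroxyl group, N5 carries a methyl group, and C7 carries a methyl group. A carbon-carbon bond forms, a hydrogen-nitrogen bond forms, a carbon-hydrogen bond breaks and a nitrogen-nitrogen double bond becomes a single bond: this step and the other members of its class, steps that start from two molecules, taken from a public data set and computed anew, share this pattern of bonds. Of a structure only the changing bonds, and which of them have an atom in common, decide on membership; 9 non-hydrogen atoms is the largest member's size.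

Now take the two molecules in turn. The nitrogen-bearing reactant is an open chain that runs from C2 through N3 to N5, with a double bond between the two nitrogens. N3 holds one hydrogen and a positive formal charge. Its neighbour C2 holds a negative formal charge and no hydrogen, and its three neighbours in the drawing are N3, the hydroxyl oxygen and the methyl carbon. The two formal charges lie on adjacent atoms and cancel, so this reactant is neutral overall. Ethane, the other reactant, carries no charge, and C7 bears three hydrogens, H7 among them.

Two bonds form and one breaks. C2-C7 forms, joining the ethane carbon to the carbon drawn with the negative charge. C7-H7 breaks, and N5-H7 forms at the nitrogen that is remote from C2. In the product, `C[CH2:7][C:2](C)(O)[NH:3][NH:5]C`, C2 bears an ethyl group through C7, N5 bears the former H7, and the formal charges are gone.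

The two barriers told here count from the separated molecules; in this class two molecules meet at the saddle point; all at B3LYP-D3(BJ)/def2-SVP, geometries and harmonic frequencies too, as ideal gases at 298.15 K and 1 atm each. From electronic to Gibbs free energy a barrier adds three changes: zero-point energy, thermal enthalpy, and entropy times minus the temperature. In electronic energy the barrier is 30.0 kcal/mol, in free energy 38.6 kcal/mol: this step's correction comes to +8.6 kcal/mol. At the saddle point the two partners travel and tumble as one body; the free motion that is lost shows in the entropy term, +11.1 kcal/mol by itself. +9.2 kcal/mol is the median correction over 36 of the class's steps, and +8.4 kcal/mol to +10.7 kcal/mol holds four in five of them; the step told here lies inside that range. With 9.2 kcal/mol added, the electronic barrier met the barrier in free energy within 1.5 kcal/mol in at least four of five counted steps; the same serves for a further step of the class. The rule's answer for this step is 39.2 kcal/mol, the calculated barrier 38.6 kcal/mol; they part by 0.6 kcal/mol: inside the margin.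

How often such an estimate holds was counted on some computed cases of the class; for further cases it may hold less often.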